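Bonds to make in `C/[CH:2]=[S+:7]/[O-:5].C[C:9]#[C:4]c1ccoc1>>C[C@H:2]1[S:7][O:5][C:4](c2ccoc2)=[C:9]1C`: C2-C9 and O5-C4, two new bonds, with no atom lost from either partner. The step drawn here, read from left to right, is a 1,3-dipolar cycloaddition of a sulfine (a thiocarbonyl oxide) to an alkyne. On the unmaking side, no connection between two atoms is cut outright as drawn, and what goes is multiple bonding. C2-S7 drops to a single bond. C9-C4 is a triple bond on the left and a double bond on the right. S7-O5 is drawn as a single bond on both sides.

Now the partners. The sulfine `C/[CH:2]=[S+:7]/[O-:5]` is a three-atom chain, C2, S7 and O5, with sulfur in the middle. As drawn, S7 has a formal plus charge and O5 a formal minus charge. C2 carries one hydrogen and one methyl group. The alkyne `C[C:9]#[C:4]c1ccoc1` is internal, and neither of its two alkyne carbons bears a hydrogen: C9 carries a methyl group, and C4 carries a furan ring, attached through a ring carbon that is not bonded to the ring oxygen. That furan ring has no labelled atom and is drawn the same on both sides. The pairing as drawn joins the methyl-bearing carbon C2 to the methyl-bearing carbon C9, and the oxygen end of the sulfine to the furan-bearing carbon C4.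

New on the right is a five-membered ring of C2, S7, O5, C4 and C9, neutral as drawn, with the C9-C4 double bond inside it. C2 is drawn as a stereocentre, and O5 now bears S7 and C4.

Counted from the separated molecules: electronic energies, gas phase, geometries from B3LYP-D3(BJ)/def2-SVP throughout. 12.8 kcal/mol at B3LYP-D3(BJ)/def2-SVP, 20.1 kcal/mol at B3LYP-D3(BJ)/def2-TZVP: this step's barrier moves by +7.3 kcal/mol between the two. That move has a median of +8.2 kcal/mol in its class (511 steps computed alike) and runs from +6.9 kcal/mol to +9.8 kcal/mol in eight of ten: this step lies inside that span. The barrier at B3LYP-D3(BJ)/def2-SVP with the class's median added came within 1.6 kcal/mol of the barrier at B3LYP-D3(BJ)/def2-TZVP in eight of ten or more of these steps: allow for as much on a next step of the class. On this step itself 12.8 kcal/mol with the median added gives 21.0 kcal/mol, 0.9 kcal/mol from the 20.1 kcal/mol at B3LYP-D3(BJ)/def2-TZVP: within that allowance.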